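A forecaster working from the structures alone could see the two sides of the reaction, the bonds that change, the level of theory and the medium; every energy, length and bond order of the path stayed out of sight. The step is `CC(=O)OC[C@@:4]1([N+:9](C)(C)[O-:7])CC[CH2:3]1>>CC(=O)OC[C:4]1=[CH:3]CC1.C[N:9](C)[OH:7]`. As drawn, from left to right, this step is a Cope elimination. The reactant holds a four-membered carbon ring. C4 in that ring carries an arm with the ester group and also the nitrogen N9, which has a positive formal charge and bears two methyl groups and the negatively charged oxygen O7. C3 is the ring neighbour of C4 and carries H3. As drawn, H3-O7 forms, while H3-C3 and C4-N9 break. C3-C4 rises to a double bond in the cyclobutene, and the nitrogen leaves as the hydroxylamine.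

The forecaster pictured O7 as an internal base that would pull H3 off C3 during the cleavage of C4-N9. It reasoned that the ring would keep H3 available to the oxygen. The forecaster thought the two methyl groups would make the nitrogen-oxygen unit a good base. It assumed that the leaving hydroxylamine would be stable. The forecaster reasoned that neither the four-membered ring nor the substituted carbon C4 would move the barrier appreciably. For the geometry of the saddle point, H3-C3 was expected to be elongated and C4-N9 stretched, with the new oxygen-hydrogen bond partly formed. The forecaster concluded that the transition state would be central, with bond breaking and forming advanced but incomplete.

Unless something else is named, barriers are counted from the reactant at its lowest located minimum and given in free energy (harmonic, 1 atm), in the gas phase, at ωB97X-D/def2-TZVP//B3LYP-D3(BJ)/def2-SVP. The climb to the saddle point comes out as a barrier that comes to 24.6 kcal/mol above the reactant at its lowest located minimum, in free energy (harmonic, 1 atm) at ωB97X-D/def2-TZVP//B3LYP-D3(BJ)/def2-SVP in the gas phase. The blind forecast of 28.0 kcal/mol for the barrier in free energy (harmonic, 1 atm) above the reactant at its lowest located minimum at ωB97X-D/def2-TZVP//B3LYP-D3(BJ)/def2-SVP in the gas phase turned out 3.4 kcal/mol too high. The overall balance of the step is a reaction energy that comes to -6.5 kcal/mol between the separate, relaxed molecules of the two sides, in free energy (harmonic, 1 atm) at ωB97X-D/def2-TZVP//B3LYP-D3(BJ)/def2-SVP in the gas phase.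

The saddle point itself has a single imaginary frequency of 1041i cm-1. Of the stretching of the three forming and breaking bonds in the imaginary mode, H3-O7 makes up 54%. Of the stretching of the three forming and breaking bonds in the imaginary mode, H3-C3 makes up 46%. Of the stretching of the three forming and breaking bonds in the imaginary mode, C4-N9 makes up 0%. The path runs in one stage.

Distances come next, beginning at the carbon that gives up its hydrogen. The path opens with H3-C3 measuring 1.10 Å at the reactant end of the path and reaches H3-C3 measuring 1.32 Å at the transition state. The forecast of 1.35 Å for H3-C3 turned out 0.03 Å too long, which counts as a hit. The bond to the leaving nitrogen is the next one to inspect, with C4-N9 measuring 1.56 Å at the reactant end of the path and then C4-N9 measuring 2.18 Å at the transition state. The forecast of 2.02 Å for C4-N9 turned out 0.16 Å too short. The new bond to oxygen appears with H3-O7 measuring 1.27 Å and then H3-O7 measuring 0.97 Å at the product end of the path.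

Electronic measures describe the same atoms from another side. Bond orders are Wiberg bond orders in the IAO basis and charges are IAO charges, at B3LYP-D3(BJ)/def2-SVP. The saddle point has H3-O7 with a bond order of 0.41 at the transition state, alongside H3-C3 with a bond order of 0.48. The bond order of H3-C3 at the transition state, 0.48, is larger than that of C4-N9, 0.34. The ring bond that ends up double appears with C3-C4 with a bond order of 1.30 at the transition state. On the oxygen, the charge goes from -0.71 e on O7 at the reactant end of the path to -0.49 e on O7 at the transition state. On the nitrogen, it goes from 0.27 e on N9 at the reactant end of the path to 0.09 e on N9 at the transition state.

The last question is where the saddle point lies between the two ends of the path. H3-O7 has made 49% of its change in bond order, and H3-C3 has made 48% of its change in bond order. H3-O7 and H3-C3 are about equally far along at the transition state. C4-N9 has made 60% of its change in bond order at the transition state. The three forming and breaking bonds have made 52% of their change in bond order on average. The blind forecast that the transition state would be central holds: the transition state is central.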